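On one chain, a positively charged nitrogen carrying a negative oxygen stands on a carbon next to a methylene carbon with a hydrogen on it: `C[C@H:3]([CH2:2]CCC#N)[N+:9](C)(C)[O-:8]>>C/[CH:3]=[CH:2]\CCC#N.C[N:9](C)[OH:8]`. As drawn, from left to right, this step is a Cope elimination. The starting molecule is an amine oxide. N9 carries a formal plus charge, two methyl groups and O8, which carries a formal minus charge, and N9 is bonded to C3. C3 is a stereocentre that also bears a methyl group and one hydrogen. Its neighbour C2 is the methylene carbon: one of its two hydrogens is H2, and from it the chain runs on through two further methylene carbons to a cyano group. One molecule goes in and two come out. Two bonds break, C2-H2 and C3-N9, and one forms, H2-O8. C2-C3 rises to a double bond, which carries the methyl group and the cyano-bearing chain cis, with one hydrogen on each of C2 and C3, and C3 is no longer a stereocentre. The other product is a neutral hydroxylamine, in which O8 bears the former H2. Barriers from the reactant at its lowest located minimum, in electronic energy, in the gas phase, on geometries optimised at B3LYP-D3(BJ)/def2-SVP. From M06-2X/def2-TZVP to ωB97M-V/def2-TZVP this step's barrier goes from 27.7 kcal/mol to 27.1 kcal/mol: by -0.6 kcal/mol. In its class 81 steps are computed alike, median move -0.7 kcal/mol; the middle eight tenths reach from -1.0 kcal/mol to 0.0 kcal/mol: this step lies inside that span. Take what M06-2X/def2-TZVP gives for the barrier of a next step computed alike, add the class's median, and the result estimates the ωB97M-V/def2-TZVP barrier within an allowance of 0.7 kcal/mol: it held in eight of ten or more of these steps. The bare distance between this step's two barriers is 0.6 kcal/mol; the class's median added gives a sum of 27.0 kcal/mol, 0.1 kcal/mol away: within the allowance. The 81 steps counted include this step.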